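Student: How high is the barrier for putting carbon monoxide into a carbon-nitrogen single bond with nothing there to help, and what does the saddle point look like?

Tutor: Let us take it as a forecaster did who saw only the drawn structures. The reactants are `[C-:3]#[O+:6]` and `[H]/N=[C:4](\C#N)[N:9](C)C`, and the single product is `[H]/N=[C:4](\C#N)[C:3](=[O:6])[N:9](C)C`. Between these pictures C3-C4 forms, N9-C3 forms and N9-C4 breaks, and the three reacting atoms make a ring of three at the transition state.

The forecaster thought at once that the electronics would work against an easy step. It reasoned that carbon monoxide should be a poor partner both for taking up the nitrogen lone pair and for giving electrons to C4. The forecaster argued that the lone pair on N9 would spread into the imine carbon and on into the cyano group, so that N9-C4 would be strengthened in the reactant; it was mistaken about where the lone pair spreads, which is onto the imine nitrogen, the cyano group being only cross-conjugated. The forecaster judged that the cyano group might help somewhat at C4, but it reasoned that no metal or acid would be there to organise the shift. For these reasons the barrier was expected to be high.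

On the look of the saddle point, the forecaster assumed that the energy released overall would pull the geometry toward the reactant side. It reasoned, against this, that N9-C4 would have to loosen before C3 could bind, and it concluded that the transition state should be central. N9-C4 was expected to be stretched but not broken, and N9-C3 was expected to be the longer contact of the two.

Now to the calculation, geometry before energy. The three-membered ring at the saddle point has lengths of 1.76 Å for C3-C4 and 1.60 Å for N9-C3 and 1.67 Å for N9-C4 at the transition state. To ask how much each bond has changed we need a convention: by bond order is meant the Wiberg bond order in the IAO basis, by charge the IAO charge, at B3LYP-D3(BJ)/def2-SVP on the data set's geometries. On the two forming bonds: C3-C4 has made 63% of its change in bond order at the transition state, and N9-C3 has made 60% of its change in bond order. On the breaking bond: N9-C4 has made 46% of its change in bond order. As an average, the three forming and breaking bonds have made 56% of their change in bond order on average. The carbonyl unit shows C3-O6 with a bond order of 2.01.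

For the energies a second convention is needed: what follows is electronic energy at B3LYP-D3/TZVP in the gas phase wherever nothing else is named, with each barrier counted from the separate reactants, each as the data set optimised it on its own. The RGD1 data set reports no path followed from this saddle point at a DFT level; it assigned the saddle point to this reaction with a trained classifier; the energies, at B3LYP-D3/TZVP, are the set's own, and the bond orders and charges are ours, at B3LYP-D3(BJ)/def2-SVP on the set's geometries. The calculation gives a 68.0 kcal/mol barrier in electronic energy at B3LYP-D3/TZVP in the gas phase (above the separate reactants, each as the data set optimised it on its own). For the two sides it gives a -11.5 kcal/mol reaction energy in electronic energy at B3LYP-D3/TZVP in the gas phase (between the molecules of the two sides, each as the data set optimised it on its own). The way back has a reverse barrier in electronic energy at B3LYP-D3/TZVP in the gas phase (above the product as the data set optimised it on its own) that comes to 79.5 kcal/mol.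

That leaves the verdicts, item by item. On the barrier: the blind forecast of 47.0 kcal/mol for the barrier in electronic energy at B3LYP-D3/TZVP in the gas phase (above the separate reactants, each as the data set optimised it on its own) came out 21.0 kcal/mol too low. On the character of the saddle point: the blind forecast that the transition state would be central holds: the saddle point is central. On the breaking bond: the blind forecast of 1.70 Å for N9-C4 at the transition state came out 0.03 Å too long, which counts as a hit. On the new bond to nitrogen: the forecast of 1.95 Å for N9-C3 came out 0.35 Å too long.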